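`CC(C)[C:4]1=[C:1](Cl)[C:5](=[O:6])[C:9](=[O:10])[O:7]1>>CC(C)[C:4]([C:1](Cl)=[C:5]=[O:6])=[O:7].[C-:9]#[O+:10]`

`Clc1cccc([C:4]2=[C:1](Cl)[C:5](=[O:6])[C:9](=[O:10])[O:7]2)c1>>[O+:10]#[C-:9].Clc1cccc([C:4](=[O:7])[C:1](Cl)=[C:5]=[O:6])c1`

Each of the two reactions drawn here, read from left to right, is a loss of carbon monoxide from a furan-2,3-dione to an alpha-oxoketene.

One group separates the two drawings: the isopropyl member has an isopropyl group on C4, and the 3-chlorophenyl member has a 3-chlorophenyl group on that same atom. In the 3-chlorophenyl group, the chlorine stands meta to the bond to C4. Everything else in the two starting molecules is the same. Each is a five-membered ring made of C4, C1, C5, C9 and O7. A ring double bond joins C4 and C1, and C1 carries a chlorine. C5 is a ketone carbon bearing O6. C9 carries O10 and is bonded to the ring oxygen O7, so that part of the ring is a lactone.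

In both reactions, two bonds break: O7-C9 and C9-C5. This takes C9 out of the ring with O10 still on it, and the ring is open. In what remains, O7-C4 rises to a double bond, C1-C4 drops to a single bond, and C5-C1 rises to a double bond; in the piece that leaves, C9-O10 rises to a triple bond. The changed group is bonded to C4, which is neither end of a breaking bond but stands next to O7, one end of O7-C9. Each reaction gives two products: carbon monoxide, made up of C9 and O10, and an alpha-oxoketene with C4 as its ketone carbon, still bearing the group, and C1, C5 and O6 as its ketene unit.

The geometries come from B3LYP-D3(BJ)/def2-SVP for both levels; which barrier is the lower is said only for gaps over 1.0 kcal/mol; the kind of energy and the medium stay the same throughout: electronic energy, in the gas phase; the two barriers have the same kind of zero: the reactant at its lowest located minimum.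

The isopropyl member's barrier stands at 30.7 kcal/mol and the 3-chlorophenyl member's at 34.9 kcal/mol at B3LYP-D3(BJ)/def2-SVP; the gap is 4.2 kcal/mol, and the lower barrier is the isopropyl member's.

At ωB97M-V/def2-TZVP the calculation gives 31.0 kcal/mol for the isopropyl member and 32.6 kcal/mol for the 3-chlorophenyl member; the gap is 1.6 kcal/mol, and the lower barrier is the isopropyl member's.

Between B3LYP-D3(BJ)/def2-SVP and ωB97M-V/def2-TZVP the two barriers move by +0.3 kcal/mol (the isopropyl member) and -2.3 kcal/mol (the 3-chlorophenyl member); the gap between the two, counted as the 3-chlorophenyl member's barrier less the isopropyl member's, changes from +4.2 kcal/mol to +1.6 kcal/mol, by 2.6 kcal/mol.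

Over 365 counted pairs, made of 258 reactions of this class, the same change of level moves a barrier by 0.7 kcal/mol in the median and a pair's gap by 0.5 kcal/mol, sizes without sign; eight of ten gaps move by 1.8 kcal/mol or less; the order that is called at B3LYP-D3(BJ)/def2-SVP, in 208 pairs, stands at ωB97M-V/def2-TZVP in 181, is turned round in 2 and is too close to call in 25; the count takes in this pair too.

With a further pair of the class in view, carry the gap over from B3LYP-D3(BJ)/def2-SVP to ωB97M-V/def2-TZVP unchanged and allow 1.8 kcal/mol, which covers eight cases of ten; a barrier by itself moves by 0.7 kcal/mol in the median, more than a gap (0.5 kcal/mol) but less than twice as far; how true either level is lies outside these numbers.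

Here the gap moves by 2.6 kcal/mol, which is beyond the allowance of 1.8 kcal/mol; and the order stands: the lower barrier is the isopropyl member's at B3LYP-D3(BJ)/def2-SVP and at ωB97M-V/def2-TZVP.

How often such an estimate holds was counted on some computed cases of the class; for further cases it may hold less often.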